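Which bonds have to be made and broken in `CC(C)C/[C:9](=[C:4](\C)[N-:1][N+:8]#[C:6]C)[CH3:3]>>CC(C)C[C:9](/[C:4](C)=[N:1]\[N:8]=[CH:6]\C)=[CH2:3]`, and what do the two molecules on its sides look like?

The bond to make is H3-C6, and the bond to break is H3-C3: the hydrogen H3 is taken from C3 and joined to C6. As drawn, from left to right, this step is a [1,6] shift of hydrogen from a methyl group, cis to the dipole on the far carbon of the vinyl group, to the nitrile carbon of an N-vinyl nitrile imine, giving an azine. This shift is one of two rival steps of this nitrile imine, and this calculation does not show it to beat the other, ring closure to a 4H-pyrazole.

Start on the left, with the reactant. It is an open-chain molecule, neutral overall, with two formal charges: N8 carries the plus and N1 carries the minus. Its reacting atoms lie at the two ends of a chain of six atoms, running C3, C9, C4, N1, N8, C6. Along that chain, C3-C9 and C4-N1 are drawn as single bonds, C9-C4 is drawn double, and N8-C6 is drawn triple. C3 is a methyl carbon, and C6 carries no hydrogen on this side. Beyond the chain, C6 and C4 each bear a methyl group, and C9 bears an isobutyl group.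

Now the right side, the azine, which is open-chain as well and carries no formal charges. C6 holds the former H3 here, and N8-C6 is drawn double. C4-N1 rises to a double bond. C9-C4 drops to a single bond. C3-C9 rises to a double bond, and C3 is now a methylene end with two hydrogens.

Throughout this class one molecule becomes another; a single level serves throughout, B3LYP-D3(BJ)/def2-SVP in the gas phase, for geometries and harmonic frequencies too; the two reaction energies told here are taken between the reactant and the product, each at its lowest located minimum, as the product side's energy less the reactant side's; free energies are for ideal gases at 298.15 K, each species at 1 atm; the entropy term of a correction is minus that temperature times the change of entropy, so a loss of entropy gives it a plus sign. The electronic reaction energy of this step, -20.8 kcal/mol, becomes -19.5 kcal/mol in free energy: the correction amounts to +1.3 kcal/mol. The number of molecules stays the same, so translation and nearly all rotation carry over: the entropy term alone comes to +1.4 kcal/mol; the rest of the correction, -0.1 kcal/mol, is zero-point energy and thermal enthalpy. Taking every class together, over 17,607 computed steps in which one molecule becomes another, none larger than 26 non-hydrogen atoms, the median of the corrections is +0.1 kcal/mol and four in five fall between -1.6 kcal/mol and +3.1 kcal/mol; so the rule by the count of molecules reads, for a step of no known class: its electronic reaction energy unchanged, with 3.0 kcal/mol as the margin. The 99 steps counted for this class have their median correction at +1.4 kcal/mol, and four in five of the corrections lie between +0.6 kcal/mol and +2.5 kcal/mol; this step lies inside that range. Knowing the class sharpens the estimate: add 1.4 kcal/mol to the electronic reaction energy of a further step to reach the one in free energy, margin 1.1 kcal/mol (how far that range reaches from its median: at least four in five of the counted steps stay within that margin); the two margins come from how far the corrections scatter; the error of the level itself is in neither; this class's margin exceeds half of its median correction (1.1 kcal/mol against 1.4 kcal/mol): four in five counted steps are corrected the same way, by anything from +0.6 kcal/mol to +2.5 kcal/mol, so the class's rule gives the sign rather than the amount. On this step the rule by the count of molecules adds nothing: -20.8 kcal/mol against -19.5 kcal/mol computed, 1.3 kcal/mol apart, inside the count's margin of 3.0 kcal/mol. By the class's median, -20.8 kcal/mol plus 1.4 kcal/mol, the estimate for this step is -19.4 kcal/mol: a gap of 0.1 kcal/mol to the computed -19.5 kcal/mol, inside the class's margin of 1.1 kcal/mol; the nearer estimate is the class's. This step's electronic reaction energy is better taken from ωB97M-V/def2-TZVP, which on the same geometries gives -29.1 kcal/mol.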